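Student: Which number is the barrier for this step?

Tutor: Begin with the drawing, `C[N+:2](=[CH2:10])[CH-:8]/[C:1](C)=[C:7](/C(F)F)[CH3:3]>>C[N:2]([CH3:10])/[CH:8]=[C:1](/C)[C:7](C(F)F)=[CH2:3]`. N2 carries a methyl group and two further carbons, the methylene end C10 and C8. C8 is bonded to C1, which bears a methyl group and is double-bonded to C7. C7 carries a difluoromethyl group and the methyl carbon C3, and C3 holds H3. So H3-C3 must break and H3-C10 must form. In the drawing, C3-C7 and C1-C8 rise to double bonds, and C7-C1 and N2-C10 drop to single bonds, all in the same step.

The step drawn here, read from left to right, is a [1,6] shift of hydrogen from a methyl group, cis to the dipole on the far carbon of the vinyl group, to the methylene end of a vinyl azomethine ylide, giving an N-methyl-1-aminodiene.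

Several numbers can be quoted for one and the same saddle point, and each of them is correct once you say what it counts. So ask three things. How high is the climb in bare electronic energy? Where does it stand in each other kind of energy? From which point is it counted?

One convention comes first: unless something else is named, an energy here is an electronic energy at ωB97M-V/def2-TZVP on geometries from B3LYP-D3(BJ)/def2-SVP in the gas phase and a barrier is counted from the reactant at its lowest located minimum. On that footing the step has a barrier that comes to 7.6 kcal/mol above the reactant at its lowest located minimum, in electronic energy at ωB97M-V/def2-TZVP//B3LYP-D3(BJ)/def2-SVP in the gas phase.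

Now take the kinds of energy one at a time. With the vibrational ground state included, the step shows a barrier that comes to 6.0 kcal/mol above the reactant at its lowest located minimum, in electronic energy with zero-point energy at ωB97M-V/def2-TZVP//B3LYP-D3(BJ)/def2-SVP in the gas phase. Enthalpy comes next, and going from electronic energy to enthalpy at B3LYP-D3(BJ)/def2-SVP in the gas phase lowers the barrier, counted from the reactant at its lowest located minimum, by 2.4 kcal/mol. Then comes free energy, where the step has a barrier that comes to 6.7 kcal/mol above the reactant at its lowest located minimum, in free energy (harmonic, 1 atm) at ωB97M-V/def2-TZVP//B3LYP-D3(BJ)/def2-SVP in the gas phase. Going from electronic energy to free energy (harmonic, 1 atm) at B3LYP-D3(BJ)/def2-SVP in the gas phase moves the barrier, counted from the reactant at its lowest located minimum, by 0.9 kcal/mol: the two values count as about the same.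

The soft vibrations can be treated in another way. The treatment of low modes after Grimme gives each vibration an entropy between that of a harmonic oscillator and that of a free rotor, closer to the rotor the softer the vibration, while zero-point energy and enthalpy stay harmonic. With it the step has a barrier that comes to 6.7 kcal/mol above the reactant at its lowest located minimum, in free energy (low modes after Grimme, 1 atm) at ωB97M-V/def2-TZVP//B3LYP-D3(BJ)/def2-SVP in the gas phase.

The standard state is the remaining choice. The harmonic treatment then gives a barrier that comes to 6.7 kcal/mol above the reactant at its lowest located minimum, in free energy (harmonic, 1 M) at ωB97M-V/def2-TZVP//B3LYP-D3(BJ)/def2-SVP in the gas phase. The Grimme treatment gives a barrier that comes to 6.7 kcal/mol above the reactant at its lowest located minimum, in free energy (low modes after Grimme, 1 M) at ωB97M-V/def2-TZVP//B3LYP-D3(BJ)/def2-SVP in the gas phase.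

What about the starting point? Only one molecule reacts here, so there are no partners to separate. The minimum at the reactant end of the path is a starting point of its own, and from it the step has a barrier that comes to 7.6 kcal/mol above the minimum at the reactant end of the path, in electronic energy at ωB97M-V/def2-TZVP//B3LYP-D3(BJ)/def2-SVP in the gas phase.

Where does the step lead? The step has a reaction energy that comes to -23.2 kcal/mol between the minima at the two ends of the path, in electronic energy at ωB97M-V/def2-TZVP//B3LYP-D3(BJ)/def2-SVP in the gas phase. The geometry level gives a reaction energy that comes to -21.1 kcal/mol between the minima at the two ends of the path, in electronic energy at B3LYP-D3(BJ)/def2-SVP in the gas phase.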